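`C[B:3](C)[CH2:4]/[CH:9]=[CH:7]/C1CCC1`

A: Start at boron. B3 carries two methyl groups and the methylene carbon C4, so it is bonded to three carbon atoms.

B: And what comes next to C4?

A: C4 is bonded to C9, and C9 is double-bonded to C7. C9 bears one hydrogen. C7 bears one hydrogen and the cyclobutyl group. That group is a ring of four carbon atoms.

B: Then write the step out with its labels.

A: `C[B:3](C)[CH2:4]/[CH:9]=[CH:7]/C1CCC1>>C[B:3](C)[C@@H:7](C1CCC1)[CH:9]=[CH2:4]`

B: What kind of step is that?

A: As drawn, from left to right, this step is a 1,3-borotropic shift of an allylboron compound.

B: Which bonds change as drawn?

A: B3-C7 forms and B3-C4 breaks. C4-C9 rises to a double bond, and C9-C7 drops to a single bond.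

B: What do the atoms carry on the right-hand side?

A: B3 still holds its two methyl groups, and it is now bonded to C7, next to the ring. C4 has become a terminal methylene end, bonded to C9. C7 is a stereocentre as drawn, with boron, the ring, C9 and a hydrogen on it.

B: Let us follow it along the path. What conventions do we use?

A: Two conventions for all that comes: unless something else is named, an energy here is an electronic energy at B3LYP-D3(BJ)/def2-SVP in the gas phase, and a barrier is counted from the minimum at the reactant end of the path. Likewise, by bond order is meant the Wiberg bond order in the IAO basis, by charge the IAO charge.

B: Which atoms do we keep in view?

A: B3 with C7 and C4. C9 stands between those two carbons in the chain.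

B: What do B3-C7 and B3-C4 look like at a point on the climb?

A: 24% into the stretch of the path in which the bonds change, the electronic energy at B3LYP-D3(BJ)/def2-SVP in the gas phase stands at 6.7 kcal/mol above the minimum at the reactant end of the path; B3-C7 is 2.46 Å long (bond order 0.18), B3-C4 is 1.60 Å long (0.91).

B: Where does the transition state lie?

A: The transition state lies at 63% of the stretch of the path in which the bonds change.

B: How high does it stand?

A: The calculation finds a barrier in electronic energy above the minimum at the reactant end of the path at B3LYP-D3(BJ)/def2-SVP in the gas phase that comes to 14.9 kcal/mol. Beside it stands a barrier in electronic energy above the minimum at the reactant end of the path at ωB97M-V/def2-TZVP//B3LYP-D3(BJ)/def2-SVP in the gas phase that comes to 12.3 kcal/mol.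

B: How far have B3-C7 and B3-C4 changed at the transition state?

A: The two forming and breaking bonds have made 57% of their change in bond order at the transition state, on average: by that measure (under 40% early, over 60% late) it is central; where it lies on the way, in per cent of the stretch, is another measure. Along the path the bonds change in one stage.

B: What do B3-C7 and B3-C4 look like at a point beyond the transition state?

A: 99% into the stretch of the path in which the bonds change, the electronic energy at B3LYP-D3(BJ)/def2-SVP in the gas phase stands at 6.4 kcal/mol above the minimum at the reactant end of the path; B3-C7 is 1.59 Å long (bond order 0.91), B3-C4 is 2.68 Å long (0.12). At 99% of that stretch the path is not yet at its end: the energy there lies 3.5 kcal/mol above the minimum at the product end of the path. The step carries a 2.9 kcal/mol reaction energy in electronic energy between the minima at the two ends of the path at B3LYP-D3(BJ)/def2-SVP in the gas phase.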